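`Cl[C:7]#[N+:3][O-:4].FC(F)(F)Oc1ccc([C:6]#[N:5])cc1>>FC(F)(F)Oc1ccc(-[c:6]2[o:4][n:3][c:7](Cl)[n:5]2)cc1`

`[CH:7]#[N+:3][O-:4].FC(F)(F)Oc1ccc([C:6]#[N:5])cc1>>FC(F)(F)Oc1ccc(-[c:6]2[o:4][n:3][cH:7][n:5]2)cc1`

The two reactions drawn here belong to one class: read from left to right, each is a 1,3-dipolar cycloaddition of a nitrile oxide to a cyano group.

Same in the chloro member and the hydrogen member: the nitrile partner, a benzene ring with a cyano group and, para to it, a trifluoromethoxy group. The cyano group is C6 triple-bonded to N5, with C6 attached to the benzene ring. Neither that ring nor the trifluoromethoxy group holds a reacting atom. The other partner in each member is a nitrile oxide, the three-atom chain C7, N3, O4: C7-N3 is drawn as a triple bond, N3 has a formal plus charge, and O4, bonded to N3, has a formal minus charge.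

Two bonds form, the same two in both members: C7-N5 and O4-C6. The end carbon of the nitrile oxide joins the nitrogen of the cyano group, and its oxygen joins the carbon of the cyano group. Nothing breaks as drawn. C7-N3 and N5-C6, both triple at the outset, stand as double bonds in the drawn ring.

The one changed group sits on C7: a chlorine atom in the chloro member, a hydrogen atom in the hydrogen member. C7 is itself a reacting atom, one end of the new bond C7-N5, so the group stands directly on an atom that gains a bond.

Each product is a neutral five-membered oxadiazole ring, running O4, N3, C7, N5, C6 and closing back to O4. C6 carries the aryl ring and C7 keeps its group.

Both kinds of energy rest on the geometries computed at B3LYP-D3(BJ)/def2-SVP, and the harmonic frequencies are computed there too; a gap is called only where it is larger than 1.0 kcal/mol; both members' barriers are counted from the separated molecules; the level B3LYP-D3(BJ)/def2-SVP and the gas phase apply to every barrier here; a free energy here means 298.15 K and an ideal gas at 1 atm for every molecule; from two separated molecules a barrier in free energy also counts the free motion that is lost when the two move as one at the saddle point, which the electronic energy leaves out.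

The barriers in electronic energy are 6.5 kcal/mol for the chloro member and 11.8 kcal/mol for the hydrogen member: the two lie 5.3 kcal/mol apart, and the chloro member has the lower barrier.

The chloro member's barrier stands at 21.0 kcal/mol and the hydrogen member's at 23.9 kcal/mol in free energy; the gap is 2.9 kcal/mol, and the lower barrier is the chloro member's.

From electronic energy to free energy the chloro member's barrier moves by +14.5 kcal/mol and the hydrogen member's by +12.1 kcal/mol; with its sign, as the hydrogen member's barrier less the chloro member's, the gap reads +5.3 kcal/mol and then +2.9 kcal/mol: a move of 2.4 kcal/mol.

Across 60 counted pairs of 45 reactions in this class, a gap moves by 0.7 kcal/mol in the median where a barrier moves by 12.4 kcal/mol (sizes alone), and by 1.2 kcal/mol or less in eight pairs of ten; 44 of the pairs have a gap that is called in electronic energy: in free energy the order is kept in 36 of these, turned round in none and too close to call in 8; the count takes in this pair too.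

When a further pair of the class is taken up, the gap in free energy is estimated as the gap in electronic energy, plus or minus 1.2 kcal/mol in eight cases of ten; the barriers themselves move at least twice as far: 12.4 kcal/mol in the median against 0.7 kcal/mol; none of these numbers says how accurate the harmonic treatment is.

Here the gap moves by 2.4 kcal/mol, which is beyond the allowance of 1.2 kcal/mol; the pair's order holds: the chloro member has the lower barrier in electronic energy and in free energy.

How often such an estimate holds was counted on some computed cases of the class; for further cases it may hold less often.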